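`O=[C:9]1[CH2:8]/[C:2](=C\c2ccncc2)[O:6]1`

The bonds that have to break are C8-C9 and O6-C2, and the drawing to read them from is `O=[C:9]1[CH2:8]/[C:2](=C\c2ccncc2)[O:6]1>>O=[C:9]=[O:6].C(c1ccncc1)=[C:2]=[CH2:8]`. As drawn, from left to right, this step is a loss of carbon dioxide from a 4-alkylidene beta-lactone to an allene. The left side is one molecule built on a four-membered ring of C2, O6, C9 and C8. C9 is the carbonyl carbon of that ring, with its second oxygen outside the ring, and O6 is the ring oxygen. C8 is a methylene carbon with two hydrogens. C2 carries the exocyclic double bond, and the carbon at the far end of that bond holds one hydrogen and a pyridine ring, attached at the ring position opposite the nitrogen. The right side is two molecules. One is carbon dioxide, made up of C9, O6 and the oxygen outside the old ring. The other is the allene, a chain of three carbons with C2 in the middle, C8 as its methylene end and the pyridine-bearing carbon at the other end. No atoms that were apart become joined. C8-C2 rises to a double bond, and C2 then has a double bond on each side. C9-O6 rises to a double bond, and C9 then has two double bonds to oxygen. The four ring atoms part two and two, C9 and O6 in one product, C8 and C2 in the other. Energies, geometries and harmonic frequencies alike come from B3LYP-D3(BJ)/def2-SVP, gas phase; both reaction energies are differences between the separate, relaxed molecules of the two sides, product side less reactant side; the class is one in which one molecule becomes two. The electronic reaction energy of this step, 0.2 kcal/mol, becomes -3.1 kcal/mol with zero-point energy: the correction amounts to -3.3 kcal/mol. Splitting one molecule into two turns some vibrations into free motion; each vibration holds zero-point energy even at absolute zero, and the product side carries less of that energy. Whatever the class, over 8,144 computed steps in which one molecule becomes two, the largest with 24 non-hydrogen atoms, the median correction is -3.8 kcal/mol, four in five from -5.0 kcal/mol to -2.4 kcal/mol; for a step whose class is not counted, that gives: electronic reaction energy less 3.8 kcal/mol, margin 1.4 kcal/mol. Among 60 counted steps of this class the median correction is -3.1 kcal/mol; -3.3 kcal/mol to -2.9 kcal/mol holds four in five; this step lies at the lower end of that range. The class's rule gives a further step's reaction energy with zero-point energy as its electronic reaction energy less 3.1 kcal/mol, give or take 0.2 kcal/mol, as far as that range reaches from the median; neither margin says how accurate a reaction energy is at this level: each measures the spread of the correction. For this step the count of molecules alone leads to -3.6 kcal/mol, the calculation to -3.1 kcal/mol: a gap of 0.5 kcal/mol, inside the count's margin of 1.4 kcal/mol. The class's rule, worked likewise: 0.2 kcal/mol less 3.1 kcal/mol gives -2.9 kcal/mol, 0.2 kcal/mol from the computed -3.1 kcal/mol, inside the class's margin of 0.2 kcal/mol; on this step the class's rule is the closer of the two.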